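Five atoms make up the ring in which the bonds change, and the reaction as drawn shows where they come from: `CC[CH:9]=[N+:2]=[N-:4].C/[N:6]=[CH:3]/CC(F)F>>CC[C@H:9]1[N:2]=[N:4][N:6](C)[C@H:3]1CC(F)F`. As drawn, from left to right, this step is a 1,3-dipolar cycloaddition of a diazo compound to an imine. C9, N2 and N4 belong to `CC[CH:9]=[N+:2]=[N-:4]`, where C9 carries an ethyl group and the chain ends with a formal plus charge on N2 and a formal minus charge on N4. N6 and C3 belong to `C/[N:6]=[CH:3]/CC(F)F`, where N6 carries a methyl group and C3 a difluoroethyl group. C9-C3 forms and N4-N6 forms, so a ring of five atoms closes in `CC[C@H:9]1[N:2]=[N:4][N:6](C)[C@H:3]1CC(F)F`. C9-N2 drops to a single bond, and C3-N6 drops to a single bond.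

How high does the saddle point on this path lie? In which kind of energy is that height stated, and from which starting point is it counted? One saddle point can be quoted as several numbers, all of them correct, and each of them has to carry its kind of energy and its zero. Unless something else is named, an energy here is an electronic energy at ωB97M-V/def2-TZVP on geometries from B3LYP-D3(BJ)/def2-SVP in the gas phase and a barrier is counted from the separated molecules.

The calculation assigns the saddle point a barrier that comes to 15.8 kcal/mol above the separated molecules, in electronic energy at ωB97M-V/def2-TZVP//B3LYP-D3(BJ)/def2-SVP in the gas phase. The vibrations enter next. Once zero-point energy is included, the step carries a barrier that comes to 17.6 kcal/mol above the separated molecules, in electronic energy with zero-point energy at ωB97M-V/def2-TZVP//B3LYP-D3(BJ)/def2-SVP in the gas phase. The enthalpy of activation is the difference in enthalpy between the transition state and the starting point of the count. For this step the calculation arrives at a barrier that comes to 16.7 kcal/mol above the separated molecules, in enthalpy at ωB97M-V/def2-TZVP//B3LYP-D3(BJ)/def2-SVP in the gas phase.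

What happens when free energy takes the place of enthalpy? The harmonic treatment returns a barrier that comes to 31.8 kcal/mol above the separated molecules, in free energy (harmonic, 1 atm) at ωB97M-V/def2-TZVP//B3LYP-D3(BJ)/def2-SVP in the gas phase. The low modes after Grimme lead to a barrier that comes to 31.7 kcal/mol above the separated molecules, in free energy (low modes after Grimme, 1 atm) at ωB97M-V/def2-TZVP//B3LYP-D3(BJ)/def2-SVP in the gas phase. The remaining setting is the standard state. The harmonic treatment at the other standard state comes out as a barrier that comes to 29.9 kcal/mol above the separated molecules, in free energy (harmonic, 1 M) at ωB97M-V/def2-TZVP//B3LYP-D3(BJ)/def2-SVP in the gas phase. With the low modes after Grimme, that standard state brings a barrier that comes to 29.8 kcal/mol above the separated molecules, in free energy (low modes after Grimme, 1 M) at ωB97M-V/def2-TZVP//B3LYP-D3(BJ)/def2-SVP in the gas phase.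

From where is the barrier counted? A second starting point brings a barrier that comes to 20.1 kcal/mol above the complex of the two partners, in electronic energy at ωB97M-V/def2-TZVP//B3LYP-D3(BJ)/def2-SVP in the gas phase. In harmonic free energy the same zero yields a barrier that comes to 24.6 kcal/mol above the complex of the two partners, in free energy (harmonic, 1 M) at ωB97M-V/def2-TZVP//B3LYP-D3(BJ)/def2-SVP in the gas phase.

How far apart do the two zeros lie? Counted from the complex of the two partners the barrier in electronic energy at B3LYP-D3(BJ)/def2-SVP in the gas phase is 6.8 kcal/mol higher than counted from the separated molecules. The depth of the complex is no sharp number here: in a double-zeta basis close partners borrow each other's basis functions, and that lowers both the complex and the transition state by a few kcal/mol against the separated molecules.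

Where does the step lead? The step has a reaction energy of -23.2 kcal/mol between the minima at the two ends of the path, in electronic energy at ωB97M-V/def2-TZVP//B3LYP-D3(BJ)/def2-SVP in the gas phase. The same step also shows a reaction energy of -19.2 kcal/mol between the minima at the two ends of the path, in electronic energy at B3LYP-D3(BJ)/def2-SVP in the gas phase.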